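The ring of atoms in which the bonds change belongs to the saddle point of `N[C:5](=O)[CH2:8][N:6]=[C:7]=O>>N[C:5](=O)[N:6]1[C:7](=O)[CH2:8]1`: there the reacting atoms C5, C8, C7 and N6 form a ring of four atoms. In this step a carbon-carbon bond forms, a carbon-nitrogen bond forms, a carbon-carbon bond breaks and a carbon-nitrogen double bond becomes a single bond; the steps of its class, steps that start from one molecule, taken from a public data set and computed anew, all share this pattern of bonds between the same elements. For the class it counts which bonds change and which of them share an atom, nothing else in the molecule; no member has more than 10 non-hydrogen atoms.

What is the reactant? It is an open chain. C5 is the carbon of a primary amide group and bears an amino group and a carbonyl oxygen. Its third neighbour is the methylene carbon C8. C8 bears N6, the nitrogen of an isocyanate group, in which N6 is doubly bonded to C7 and C7 is doubly bonded to an oxygen.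

Which bonds change? C8-C5 breaks. C8-C7 forms, joining the methylene carbon to the isocyanate carbon. C5-N6 forms, joining the amide carbon to the nitrogen. N6-C7 drops to a single bond.

What is new in the product? It holds a ring of three atoms, N6, C7 and C8, with the carbonyl oxygen on C7. N6 bears three carbons, C5, C7 and C8. C5 stands outside the ring, and with N6, its amino group and its carbonyl oxygen it makes up a urea unit.

In this class one molecule passes through the saddle point; its barriers here are measured from the minimum at the reactant end of the path, at B3LYP-D3(BJ)/def2-SVP, gas phase, on that level's own geometries and harmonic frequencies. Zero-point energy is what a molecule's vibrations keep at absolute zero; a barrier takes in its change from starting point to saddle point. For this step the calculation gives 95.5 kcal/mol in electronic energy and 93.1 kcal/mol with zero-point energy: its correction is -2.4 kcal/mol. Counted over 99 of the class's steps, the correction has a median of -2.4 kcal/mol; the middle four fifths reach from -3.3 kcal/mol to -1.5 kcal/mol; the step told here lies inside that range. An estimate for a further step of the class: its electronic barrier with 2.4 kcal/mol taken off, give or take 0.9 kcal/mol; at least four counted steps in five bear that out. Checked on this step itself: 93.1 kcal/mol from the rule, 93.1 kcal/mol from the calculation, a distance of 0.0 kcal/mol, inside the margin.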